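Which bonds have to be made and broken in `CC(C)[C:4](=[CH2:5])[N-:3][N+:6]#[C:7]C>>CC(C)[C:4]1=[N:3][N:6]=[C:7](C)[CH2:5]1`? C7-C5 forms, and no bond breaks. In the same step N3-C4 rises to a double bond and C4-C5 drops to a single bond, while C7-N6, drawn triple on the left, stands double on the right. The product is a five-membered ring. The step drawn here, read from left to right, is a 1,5-electrocyclisation of an N-vinyl nitrile imine.

A sceptic wants to know what a quoted barrier for this step refers to before accepting it. Of which kind of energy is it, and from which minimum is it counted? How far apart do the kinds lie? Any figure needs a convention: unless something else is named, an energy here is an electronic energy at ωB97M-V/def2-TZVP on geometries from B3LYP-D3(BJ)/def2-SVP in the gas phase, and a barrier is counted from the reactant at its lowest located minimum. On that footing the calculation gives the step a barrier of 14.8 kcal/mol in electronic energy above the reactant at its lowest located minimum at ωB97M-V/def2-TZVP//B3LYP-D3(BJ)/def2-SVP in the gas phase.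

What does the zero-point energy do to it? The step comes out with a barrier of 14.1 kcal/mol in electronic energy with zero-point energy above the reactant at its lowest located minimum at ωB97M-V/def2-TZVP//B3LYP-D3(BJ)/def2-SVP in the gas phase. Enthalpy is the next kind to ask about. Here the step has a barrier of 13.4 kcal/mol in enthalpy above the reactant at its lowest located minimum at ωB97M-V/def2-TZVP//B3LYP-D3(BJ)/def2-SVP in the gas phase. Going from electronic energy to enthalpy at B3LYP-D3(BJ)/def2-SVP in the gas phase lowers the barrier, counted from the reactant at its lowest located minimum, by 1.4 kcal/mol.

The free energy of activation is the free energy of the saddle point minus that of the starting minimum, the quantity that transition-state theory ties to a rate constant. With every mode treated as harmonic, the calculation reports a barrier of 15.5 kcal/mol in free energy (harmonic, 1 atm) above the reactant at its lowest located minimum at ωB97M-V/def2-TZVP//B3LYP-D3(BJ)/def2-SVP in the gas phase. Does the standard state matter for one molecule going to one molecule? Changing it brings a barrier of 15.5 kcal/mol in free energy (harmonic, 1 M) above the reactant at its lowest located minimum at ωB97M-V/def2-TZVP//B3LYP-D3(BJ)/def2-SVP in the gas phase. A sceptic asks next about the low modes. Handled apart, they give a barrier of 15.0 kcal/mol in free energy (low modes after Grimme, 1 atm) above the reactant at its lowest located minimum at ωB97M-V/def2-TZVP//B3LYP-D3(BJ)/def2-SVP in the gas phase. With the standard state changed as well, the figure is a barrier of 15.0 kcal/mol in free energy (low modes after Grimme, 1 M) above the reactant at its lowest located minimum at ωB97M-V/def2-TZVP//B3LYP-D3(BJ)/def2-SVP in the gas phase.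

One question remains: from where is the count made? All the figures so far start from the reactant at its lowest located minimum. The minimum at the reactant end of the path is a starting point of its own. Counted from it, the step has a barrier of 14.8 kcal/mol in electronic energy above the minimum at the reactant end of the path at ωB97M-V/def2-TZVP//B3LYP-D3(BJ)/def2-SVP in the gas phase.

Where does the step lead? The step has a reaction energy of -50.6 kcal/mol in electronic energy between the minima at the two ends of the path at ωB97M-V/def2-TZVP//B3LYP-D3(BJ)/def2-SVP in the gas phase. The same step has a reaction energy of -39.5 kcal/mol in electronic energy between the minima at the two ends of the path at B3LYP-D3(BJ)/def2-SVP in the gas phase.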